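Start with the drawing, because you can read a lot from it before any energy appears: `CC(=O)O/[CH:7]=[CH:1]\[CH:5]=[CH2:9].CC(=O)[C:3]#[CH:8]>>CC(=O)O[C@@H:7]1[CH:1]=[CH:5][CH2:9][CH:8]=[C:3]1C(C)=O`. Which groups sit on the reacting atoms? C7 carries the ester oxygen of the acetate group, and C3 carries the acetyl group. At the far end of the chain, C9 is a methylene end. On the other molecule, C8 holds one hydrogen. Now follow the lines. C9-C8 forms and C7-C3 forms, and the product carries a six-membered ring. In that ring, C5-C1 rises to a double bond, while C9-C5 and C1-C7 each drop to a single bond and C3-C8 drops from a triple to a double bond.

As drawn, from left to right, this step is a Diels-Alder reaction with an alkyne as the dienophile.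

Turning an acyl group about its bond to the alkyne carbon can give more than one saddle point, and only one of them is given here, so its barrier is not shown to be the lowest; in a check of twelve reactions of ester and ketone alkynes (b3lyp-d3bj with def2-svp, three starts each, one group turned) two or three were found, the next about as high as the lowest on ten.

What would you say from the structures alone? The forecaster reasoned that the ketone should lower the acceptor orbital of the alkyne. It reasoned that the ester oxygen should raise the orbital of the diene. The forecaster mistakenly thought that joining C7 to C3 should pair a nucleophilic end with an electrophilic end; those ends are in fact C9 on the diene and C8 on the alkyne. The forecaster expected a cost for bending the linear triple bond, and it expected another for the shape the diene must adopt. For the overall energy, the forecaster reasoned that trading two pi bonds for two sigma bonds should make the step favourable. It expected less release than an alkene dienophile would give, since the product would keep two double bonds, but that reasoning is mistaken: an alkyne gives up a weaker pi bond and generally releases more.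

So how high is the barrier? You need a convention before you can answer: the setting, unless another is named: electronic energy, ωB97M-V/def2-TZVP//B3LYP-D3(BJ)/def2-SVP, the gas phase, with a barrier measured from the separated molecules. On that footing the calculation gives a 21.2 kcal/mol barrier at ωB97M-V/def2-TZVP//B3LYP-D3(BJ)/def2-SVP in the gas phase, in electronic energy, above the separated molecules. The blind forecast of 22.0 kcal/mol for the barrier in electronic energy above the separated molecules at ωB97M-V/def2-TZVP//B3LYP-D3(BJ)/def2-SVP in the gas phase came out 0.8 kcal/mol too high, which counts as a hit.

But from where do you count? Two partners can also rest in a complex, a minimum of its own at the reactant end of the path. Move the zero there and you have a 25.4 kcal/mol barrier at ωB97M-V/def2-TZVP//B3LYP-D3(BJ)/def2-SVP in the gas phase, in electronic energy, above the complex of the two partners. How far apart do the two zeros lie at the level of the geometries? Counted from the complex of the two partners the barrier in electronic energy at B3LYP-D3(BJ)/def2-SVP in the gas phase is 6.6 kcal/mol higher than counted from the separated molecules. The depth of the complex is no sharp number here: in a double-zeta basis close partners borrow each other's basis functions, and that lowers both the complex and the transition state by a few kcal/mol against the separated molecules.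

Now leave every structure where it is and change only the level. With the saddle point and the minima on both sides kept as optimised at B3LYP-D3(BJ)/def2-SVP, the barrier in electronic energy above the separated molecules in the gas phase comes to 10.1 kcal/mol at B3LYP-D3(BJ)/def2-SVP, 9.1 kcal/mol at B3LYP-D3(BJ)/6-31G(d), 8.8 kcal/mol at PBE0-D3(BJ)/def2-SVP, 12.5 kcal/mol at PBE0-D3(BJ)/def2-TZVP and 21.2 kcal/mol at ωB97M-V/def2-TZVP. What do the shifts look like, taken one at a time? With B3LYP-D3(BJ)/def2-SVP as the reference, PBE0-D3(BJ)/def2-SVP//B3LYP-D3(BJ)/def2-SVP gives a barrier, counted from the separated molecules, that is 1.3 kcal/mol lower, in electronic energy in the gas phase. The second one goes the other way: with B3LYP-D3(BJ)/def2-SVP as the reference, PBE0-D3(BJ)/def2-TZVP//B3LYP-D3(BJ)/def2-SVP gives a barrier, counted from the separated molecules, that is 2.4 kcal/mol higher, in electronic energy in the gas phase.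

And where does the step lead? The separate molecules of the two sides span a reaction energy of -67.6 kcal/mol at ωB97M-V/def2-TZVP//B3LYP-D3(BJ)/def2-SVP in the gas phase, in electronic energy, between the separate, relaxed molecules of the two sides. The blind forecast of -46.0 kcal/mol for the reaction energy in electronic energy between the separate, relaxed molecules of the two sides at ωB97M-V/def2-TZVP//B3LYP-D3(BJ)/def2-SVP in the gas phase came out 21.6 kcal/mol too high. The path itself has a reaction energy of -62.8 kcal/mol at ωB97M-V/def2-TZVP//B3LYP-D3(BJ)/def2-SVP in the gas phase, in electronic energy, between the minima at the two ends of the path. The level of the geometries has a reaction energy of -61.8 kcal/mol at B3LYP-D3(BJ)/def2-SVP in the gas phase, in electronic energy, between the minima at the two ends of the path.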